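Look at the reactant `[H]/N=[C:3](/C)[C@@:8](C)(O)[C:4](C)=[O:6]` before anything else, and ask what sits on the reacting atoms. C8 is the centre of the molecule: it carries a methyl group, a hydroxyl group, the imine carbon C3 and the ketone carbon C4. C3 bears its own methyl group and is doubly bonded to a nitrogen that holds one hydrogen. C4 bears a methyl group and the carbonyl oxygen O6. Now look at the product `[H]/N=[C:3](/C)[O:6]/[C:4](C)=[C:8](\C)O`. The imine carbon has left C8 and sits on O6. So C8-C3 breaks and C3-O6 forms. In the drawing, C8-C4 rises to a double bond and C4-O6 drops to a single bond. The hydroxyl group stays on C8 throughout. Which atoms make up the ring at the transition state? C3, C8, C4 and O6, a ring of four atoms.

What would you say from the drawings alone? A forecaster who saw only the structures expected a four-membered cyclic arrangement to overlap poorly and therefore to demand a high barrier. The forecaster reasoned that the hydroxyl and methyl groups on C8 would support positive character there as the carbon-carbon bond stretches. It reasoned that the nitrogen lone pair would support the migrating carbon, so that the breaking should run ahead of the making. The forecaster judged that exchanging a ketone for an enol would cost energy, and it thought that the transition state would therefore come late. It pictured one saddle with no hidden intermediate, so the path would be one continuous stage.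

Now walk the path with me. Two conventions come before any number. For the energies, unless something else is named, an energy here is an electronic energy at B3LYP-D3(BJ)/def2-SVP in the gas phase, and a barrier is counted from the minimum at the reactant end of the path. For the bonds, bond orders are Wiberg bond orders in the IAO basis and charges are IAO charges.

Where do the two bonds stand when you are some way into the stretch? Keep one eye on the carbon-carbon distance and the other on the gap between the imine carbon and the oxygen: at 24% of the stretch of the path in which the bonds change the electronic energy at B3LYP-D3(BJ)/def2-SVP in the gas phase is 46.1 kcal/mol above the minimum at the reactant end of the path, with C3-O6 at 2.63 Å (bond order 0.06), C8-C3 at 2.11 Å (0.54).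

Next, go on to the top of the path and put the same two questions to the molecule there. In the calculation, at 69% of that stretch the energy is 70.8 kcal/mol, with C3-O6 at 1.93 Å (bond order 0.28), C8-C3 at 2.48 Å (0.11). That top point is the transition state, and the climb to it comes out as a 70.8 kcal/mol barrier in electronic energy above the minimum at the reactant end of the path at B3LYP-D3(BJ)/def2-SVP in the gas phase. A single-point energy on the same geometry gives a 75.5 kcal/mol barrier in electronic energy above the minimum at the reactant end of the path at ωB97M-V/def2-TZVP//B3LYP-D3(BJ)/def2-SVP in the gas phase.

How does the height compare with what was said from the drawings? The blind forecast of 45.0 kcal/mol for the barrier in electronic energy above the minimum at the reactant end of the path at B3LYP-D3(BJ)/def2-SVP in the gas phase lies 25.8 kcal/mol under the calculated value.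

Turning to the sequence of the two bonds: the blind forecast that C8-C3 would change before C3-O6 along the path holds: along the path C8-C3 changes before C3-O6.

And where on the way does the saddle sit? The forecast that the transition state would be late does not hold: judged by how far the bond changes have come, the transition state is central.

As for the form of the path as a whole, the forecast that the path would run in one stage holds: the path runs in one stage.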